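Start with what is drawn. The ylide `C[C:6]#[N+:1][CH2-:8]` carries a methyl group on C6, a formal positive charge on N1 and a formal negative charge on the methylene end C8. The enal `C/[CH:5]=[CH:9]/C=O` has a methyl group on C5 and the aldehyde group on C9. Two bonds form: C6-C5 forms and C8-C9 forms. The product `C[C:6]1=[N:1][CH2:8][C@@H:9](C=O)[C@@H:5]1C` is a five-membered ring with a carbon-nitrogen double bond, and C5-C9 drops to a single bond. In the transition state, the aldehyde's carbonyl group is s-trans to the reacting C5-C9 double bond.

How high is the climb? The forecaster reasoned that the dipole is a high-energy, nucleophilic species, and put its reactive weight on the methylene end, probably mistakenly, as the more nucleophilic end of such an ylide is usually the nitrile carbon, C6. It thought that the enal would accept best at the carbon remote from the carbonyl, so that, on its view of the dipole, this pairing of ends should cost something extra. The forecaster argued that the methyl group on the alkene would add a small further cost. Still, such additions should be easy, and the barrier was expected to be low. For the reaction energy, the forecaster reasoned that two pi bonds would be traded for two carbon-carbon sigma bonds and a stable imine, so a strong release of energy was expected.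

A word on conventions: unless something else is named, an energy here is an electronic energy at ωB97M-V/def2-TZVP on geometries from B3LYP-D3(BJ)/def2-SVP in the gas phase, and a barrier is counted from the separated molecules. On that footing the saddle point stands at a 1.7 kcal/mol barrier in electronic energy above the separated molecules at ωB97M-V/def2-TZVP//B3LYP-D3(BJ)/def2-SVP in the gas phase. As to this height, the blind forecast of 8.0 kcal/mol for the barrier in electronic energy above the separated molecules at ωB97M-V/def2-TZVP//B3LYP-D3(BJ)/def2-SVP in the gas phase was 6.3 kcal/mol too high. Across the whole step the calculation finds a reaction energy of -73.9 kcal/mol in electronic energy between the separate, relaxed molecules of the two sides at ωB97M-V/def2-TZVP//B3LYP-D3(BJ)/def2-SVP in the gas phase. The blind forecast of -55.0 kcal/mol for the reaction energy in electronic energy between the separate, relaxed molecules of the two sides at ωB97M-V/def2-TZVP//B3LYP-D3(BJ)/def2-SVP in the gas phase was 18.9 kcal/mol too high.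

Now the kind of energy. Zero-point energy is the vibrational energy that a molecule keeps even in its lowest state. With it included one gets a 2.9 kcal/mol barrier in electronic energy with zero-point energy above the separated molecules at ωB97M-V/def2-TZVP//B3LYP-D3(BJ)/def2-SVP in the gas phase. The enthalpy version is a 2.4 kcal/mol barrier in enthalpy above the separated molecules at ωB97M-V/def2-TZVP//B3LYP-D3(BJ)/def2-SVP in the gas phase. Free energy is another matter: going from electronic energy to free energy (harmonic, 1 atm) at B3LYP-D3(BJ)/def2-SVP in the gas phase raises the barrier, counted from the separated molecules, by 12.8 kcal/mol. The same saddle point then reads as a 14.5 kcal/mol barrier in free energy (harmonic, 1 atm) above the separated molecules at ωB97M-V/def2-TZVP//B3LYP-D3(BJ)/def2-SVP in the gas phase. Treating the low modes after Grimme gives a 15.2 kcal/mol barrier in free energy (low modes after Grimme, 1 atm) above the separated molecules at ωB97M-V/def2-TZVP//B3LYP-D3(BJ)/def2-SVP in the gas phase. Changing the standard state as well leaves a 13.3 kcal/mol barrier in free energy (low modes after Grimme, 1 M) above the separated molecules at ωB97M-V/def2-TZVP//B3LYP-D3(BJ)/def2-SVP in the gas phase.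

Last, the starting point of the count. The two partners can form a complex, and from there the calculation has a 6.2 kcal/mol barrier in electronic energy above the complex of the two partners at ωB97M-V/def2-TZVP//B3LYP-D3(BJ)/def2-SVP in the gas phase. In free energy the corresponding figure is an 8.3 kcal/mol barrier in free energy (low modes after Grimme, 1 M) above the complex of the two partners at ωB97M-V/def2-TZVP//B3LYP-D3(BJ)/def2-SVP in the gas phase.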